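I read the drawing first: `CC/[CH:1]=[CH:8]/[CH:6]=[O:9].[CH2:4]=[CH2:3]>>CC[C@@H:1]1[CH:8]=[CH:6][O:9][CH2:3][CH2:4]1`. C1 carries the ethyl group and one hydrogen. C1 is double-bonded to C8, C8 is joined to C6, and C6 is double-bonded to O9, the aldehyde oxygen. C6 is the aldehyde carbon and carries one hydrogen. On the alkene, C3 and C4 carry hydrogens and nothing else.

As drawn, from left to right, this step is a hetero-Diels-Alder reaction of a heterodiene with an alkene.

Now I commit to the bookkeeping. Two bonds form: C1-C4 and O9-C3. C8-C6 rises to a double bond. C1-C8 drops to a single bond. C6-O9 drops to a single bond. C4-C3 drops to a single bond. The product is a six-membered ring with one oxygen in it. The ethyl group stays on C1, now a ring atom.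

That settles the structures. The energy questions are still open. How high is the saddle point? What do I count it from? Does one saddle point carry one number or several? Where does the step end?

I fix the terms before any energy: unless something else is named, an energy here is an electronic energy at ωB97M-V/def2-TZVP on geometries from B3LYP-D3(BJ)/def2-SVP in the gas phase and a barrier is counted from the separated molecules. For this step the calculation finds a barrier that comes to 26.9 kcal/mol in electronic energy above the separated molecules at ωB97M-V/def2-TZVP//B3LYP-D3(BJ)/def2-SVP in the gas phase.

I write that down and keep the structures as they are. What does the same saddle point give at other levels? One set of structures, the saddle point and the minima on both sides as optimised at B3LYP-D3(BJ)/def2-SVP, gives a barrier in electronic energy above the separated molecules in the gas phase of 20.4 kcal/mol at B3LYP-D3(BJ)/def2-SVP, 26.3 kcal/mol at M06-2X/def2-TZVP, 18.5 kcal/mol at PBE0-D3(BJ)/def2-SVP, 24.3 kcal/mol at ωB97X-D/def2-SVP and 26.9 kcal/mol at ωB97M-V/def2-TZVP.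

So one saddle point carries five numbers here, each one a barrier of this step. Next I set each level against the one that made the geometries. To begin, going from B3LYP-D3(BJ)/def2-SVP to ωB97X-D/def2-SVP//B3LYP-D3(BJ)/def2-SVP, in electronic energy in the gas phase, raises the barrier, counted from the separated molecules, by 3.9 kcal/mol. Then, going from B3LYP-D3(BJ)/def2-SVP to PBE0-D3(BJ)/def2-SVP//B3LYP-D3(BJ)/def2-SVP, in electronic energy in the gas phase, lowers the barrier, counted from the separated molecules, by 1.9 kcal/mol. Then, going from B3LYP-D3(BJ)/def2-SVP to M06-2X/def2-TZVP//B3LYP-D3(BJ)/def2-SVP, in electronic energy in the gas phase, raises the barrier, counted from the separated molecules, by 5.9 kcal/mol.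

I have the barrier numbers. One question remains: where does the step lead? The ring closure brings a reaction energy of -28.2 kcal/mol in electronic energy between the minima at the two ends of the path at ωB97M-V/def2-TZVP//B3LYP-D3(BJ)/def2-SVP in the gas phase. The same path shows a reaction energy of -26.7 kcal/mol in electronic energy between the minima at the two ends of the path at B3LYP-D3(BJ)/def2-SVP in the gas phase.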